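Three bonds are at stake in `Fc1c(F)c(F)c([C:7]#[CH:1])c(F)c1F.C[S:9][OH:2]>>C[S@:9](/[CH:1]=[CH:7]/c1c(F)c(F)c(F)c(F)c1F)=[O:2]`: C7-H2 and C1-S9 form, and O2-H2 breaks. H2 starts on O2 of the sulfenic acid and ends on C7, the alkyne carbon that carries the pentafluorophenyl ring, while S9 takes the terminal carbon C1. C7-C1 is drawn triple on the left and double on the right, and O2-S9 goes from single to double. The step drawn here, read from left to right, is a syn addition of a sulfenic acid to an alkyne over five centres, giving the vinyl sulfoxide.

Which structures do the energies of this step belong to? The saddle point and the minima on both sides were optimised at B3LYP-D3(BJ)/def2-SVP, and each other level named below is a single point on those geometries.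

How high is the barrier at the level that found the geometries? The setting, unless another is named: electronic energy, B3LYP-D3(BJ)/def2-SVP, the gas phase, with a barrier measured from the separated molecules. The step has a barrier of 6.0 kcal/mol in electronic energy above the separated molecules at B3LYP-D3(BJ)/def2-SVP in the gas phase.

What do the single points give for the same saddle point? One of them stands apart by name, with a barrier of 13.4 kcal/mol in electronic energy above the separated molecules at M06-2X/6-311+G(d,p)//B3LYP-D3(BJ)/def2-SVP in the gas phase. Next comes a family of three levels that differ in basis set, and it opens with a barrier of 10.4 kcal/mol in electronic energy above the separated molecules at ωB97X-D/def2-SVP//B3LYP-D3(BJ)/def2-SVP in the gas phase. Its second member has a barrier of 11.7 kcal/mol in electronic energy above the separated molecules at ωB97X-D/def2-TZVP//B3LYP-D3(BJ)/def2-SVP in the gas phase. Its third has a barrier of 14.0 kcal/mol in electronic energy above the separated molecules at ωB97X-D/6-311+G(d,p)//B3LYP-D3(BJ)/def2-SVP in the gas phase. The remaining level has a barrier of 11.3 kcal/mol in electronic energy above the separated molecules at ωB97M-V/def2-TZVP//B3LYP-D3(BJ)/def2-SVP in the gas phase.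

What does each level say about the two ends of the step, the separate reactants and the separate vinyl sulfoxide? The level of the geometries has a reaction energy of -28.4 kcal/mol in electronic energy between the separate, relaxed molecules of the two sides at B3LYP-D3(BJ)/def2-SVP in the gas phase. Keeping the order of the barriers, the next single point has a reaction energy of -22.2 kcal/mol in electronic energy between the separate, relaxed molecules of the two sides at M06-2X/6-311+G(d,p)//B3LYP-D3(BJ)/def2-SVP in the gas phase. The family of three opens with a reaction energy of -27.0 kcal/mol in electronic energy between the separate, relaxed molecules of the two sides at ωB97X-D/def2-SVP//B3LYP-D3(BJ)/def2-SVP in the gas phase. Its second member has a reaction energy of -34.1 kcal/mol in electronic energy between the separate, relaxed molecules of the two sides at ωB97X-D/def2-TZVP//B3LYP-D3(BJ)/def2-SVP in the gas phase. Its third has a reaction energy of -25.3 kcal/mol in electronic energy between the separate, relaxed molecules of the two sides at ωB97X-D/6-311+G(d,p)//B3LYP-D3(BJ)/def2-SVP in the gas phase. The remaining level has a reaction energy of -32.8 kcal/mol in electronic energy between the separate, relaxed molecules of the two sides at ωB97M-V/def2-TZVP//B3LYP-D3(BJ)/def2-SVP in the gas phase.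

How large is each shift of the barrier, level by level? For the level that stands apart by name, with B3LYP-D3(BJ)/def2-SVP as the reference, M06-2X/6-311+G(d,p)//B3LYP-D3(BJ)/def2-SVP gives a barrier, counted from the separated molecules, that is 7.4 kcal/mol higher, in electronic energy in the gas phase. Opening the family of three, with B3LYP-D3(BJ)/def2-SVP as the reference, ωB97X-D/def2-SVP//B3LYP-D3(BJ)/def2-SVP gives a barrier, counted from the separated molecules, that is 4.4 kcal/mol higher, in electronic energy in the gas phase. For its second member, with B3LYP-D3(BJ)/def2-SVP as the reference, ωB97X-D/def2-TZVP//B3LYP-D3(BJ)/def2-SVP gives a barrier, counted from the separated molecules, that is 5.7 kcal/mol higher, in electronic energy in the gas phase. For its third, with B3LYP-D3(BJ)/def2-SVP as the reference, ωB97X-D/6-311+G(d,p)//B3LYP-D3(BJ)/def2-SVP gives a barrier, counted from the separated molecules, that is 8.0 kcal/mol higher, in electronic energy in the gas phase. And for the remaining level, with B3LYP-D3(BJ)/def2-SVP as the reference, ωB97M-V/def2-TZVP//B3LYP-D3(BJ)/def2-SVP gives a barrier, counted from the separated molecules, that is 5.3 kcal/mol higher, in electronic energy in the gas phase.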